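`COC(OC)[C:10](=[C:5]=[O:9])[C:4](C)=[O:2].C[C:1]#[CH:3]>>COC(OC)[c:10]1[c:5](=[O:9])[cH:3][c:1](C)[o:2][c:4]1C`

`C[C:4](=[O:2])[C:10](c1ccncc1)=[C:5]=[O:9].C[C:1]#[CH:3]>>C[c:4]1[o:2][c:1](C)[cH:3][c:5](=[O:9])[c:10]1-c1ccncc1`

Each of the two reactions drawn here, read from left to right, is a [4+2] cycloaddition of an alpha-oxoketene with an alkyne to a 4H-pyran-4-one.

The single change between the two structures lies on C10 of the alpha-oxoketene: the dimethoxymethyl member carries there a carbon bearing two methoxy groups and one hydrogen, and the 4-pyridyl member carries a pyridine ring, joined through the ring carbon opposite its nitrogen. In each member C10 also bears the ketene carbon C5, with its oxygen O9, and the acetyl carbon C4, with its oxygen O2 and a methyl group. The partner in both is propyne, whose triple bond joins C1, which bears a methyl group, to the terminal C3, which bears a hydrogen.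

In both members two bonds form: O2-C1 and C5-C3 are the new bonds. No bond between the labelled atoms breaks as drawn. In the drawn product, C4-C10 rises to a double bond, O2-C4 drops to a single bond, C10-C5 drops to a single bond, and the triple bond C1-C3 becomes a double bond. O9 remains on C5 as a carbonyl oxygen.

The changed group stands on C10, an atom that neither gains nor loses a bond as drawn. C10 is bonded directly to C5, which gains the new bond to C3, and O2 lies two bonds from C10.

Each product is a six-membered ring of five carbons and one oxygen, with a ring carbonyl and two ring methyl groups. The changed group stays on the ring carbon between the carbonyl carbon and a methyl-bearing carbon.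

Either member's barrier starts from the separated molecules; no lower barrier is named where the two lie within 1.0 kcal/mol; each structure is the one optimised at B3LYP-D3(BJ)/def2-SVP, whatever the level of its energy; the numbers compared are electronic energies in the gas phase.

At M06-2X/def2-TZVP the calculation gives 22.1 kcal/mol for the dimethoxymethyl member and 20.9 kcal/mol for the 4-pyridyl member; the gap is 1.2 kcal/mol, and the lower barrier is the 4-pyridyl member's.

For the dimethoxymethyl member the barrier at ωB97M-V/def2-TZVP is 20.8 kcal/mol, for the 4-pyridyl member it is 19.8 kcal/mol; with 1.0 kcal/mol between the two, the barriers are too close to call.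

The dimethoxymethyl member's barrier moves by -1.3 kcal/mol from M06-2X/def2-TZVP to ωB97M-V/def2-TZVP, the 4-pyridyl member's by -1.1 kcal/mol: the gap (the 4-pyridyl member's barrier less the dimethoxymethyl member's) goes from -1.2 kcal/mol to -1.0 kcal/mol and so moves by 0.2 kcal/mol.

Taking the counted pairs of the class together, 333 pairs of 229 reactions, the sizes of the moves have these medians: 0.9 kcal/mol for a barrier, 0.3 kcal/mol for a gap; for eight of ten gaps the move is 0.5 kcal/mol or less; among the 231 pairs with a called gap at M06-2X/def2-TZVP the order is the same at ωB97M-V/def2-TZVP for 212, the other way round for none and too close to call for 19; the count holds this pair too.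

Where a further pair of the class comes in, take the gap at M06-2X/def2-TZVP as the estimate of the gap at ωB97M-V/def2-TZVP, usually to within 0.5 kcal/mol; a single barrier is another matter: its median move, 0.9 kcal/mol, is at least twice the gap's, 0.3 kcal/mol; these numbers leave aside how near either level comes to the truth.

With 0.2 kcal/mol, the move of this pair's gap lies within the 0.5 kcal/mol that eight of ten keep; the pair's order, called at M06-2X/def2-TZVP, comes too close to call at ωB97M-V/def2-TZVP.

How often such an estimate holds was counted on some computed cases of the class; for further cases it may hold less often.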